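The forecaster thought first of how many bonds have to change in one step. The reactant is `COCC#N`, with labels `[CH3:3][O:6][CH2:5][C:4]#[N:1]`: a methyl group C3 on the ether oxygen O6, then the methylene C5, then the cyano group C4 and N1. The products are `[CH2:3]=[O:6]` and the three-membered ring `[CH:4]1=[N:1][CH2:5]1`. Reading the drawings side by side, C3-H3 breaks and C4-H3 forms, which puts a methyl hydrogen on the cyano carbon. O6-C5 breaks, and C5-N1 forms and gives the small ring. The reacting atoms form a ring of six atoms at the saddle point.

The forecaster reasoned that the reactant is an ordinary molecule while the ring product would be costly to make. It reasoned that formaldehyde would not pay for a strong ether bond and part of the cyano triple bond. The forecaster pictured the cyano nitrogen as having to bend round to reach C5. It thought that the hydrogen transfer would be badly aligned, and that the cyano carbon would be a poor place to receive a hydrogen. The forecaster concluded that the barrier should be very high. It argued that a step costing so much energy should have a transition state that looks like the products. The forecaster inferred that the new ring bond C5-N1 should be substantially made there, though stretched beyond its product length. It expected the ether bond O6-C5 to be well stretched from its reactant length.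

The data set of Grambow, Pattanaik and Green reports no path followed down from this saddle point; it checked that the motion of the imaginary mode fits the bonds that change. The saddle point and the energies at ωB97X-D3/def2-TZVP are the set's: enthalpies in the gas phase, each side as the set optimised it, the molecules of a side together as one complex. Ours, at B3LYP-D3(BJ)/def2-SVP on the set's geometries, are the bond orders (Wiberg, IAO basis), the IAO charges and any energy named at that level.

Now the geometry at the saddle point. The calculation gives lengths of 1.19 Å for C4-H3 and 2.14 Å for C5-N1 and 1.79 Å for C3-H3 and 1.85 Å for O6-C5 at the transition state. For the hydrogen, the two reference values are a C3-H3 distance of 1.10 Å in the reactant and a C4-H3 distance of 1.08 Å in the products' complex. For the heavy atoms, the calculation gives an O6-C5 distance of 1.39 Å in the reactant and a C5-N1 distance of 1.52 Å in the products' complex.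

The bond orders describe the same picture in another currency. On the hydrogen transfer: C3-H3 has made 80% of its change in bond order at the transition state, and C4-H3 has made 78% of its change in bond order. On the two heavy-atom bonds: O6-C5 has made 54% of its change in bond order, and C5-N1 has made 39% of its change in bond order. Setting the hydrogen against the ring closure: C4-H3 is further along than C5-N1 at the transition state. Over the whole set, the four forming and breaking bonds have made 63% of their change in bond order on average at the transition state. The bonds that only change in order are found as C3-O6 with a bond order of 1.52 and C4-N1 with a bond order of 2.22. The transferred hydrogen carries 0.12 e on H3 in the reactant and 0.08 e on H3 at the transition state. The saddle point has a single imaginary frequency of 766i cm-1.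

Next the energies. The calculation gives a barrier above the reactant that comes to 90.1 kcal/mol. The step comes with a reaction energy of 44.6 kcal/mol. For the way back the calculation gives a 45.5 kcal/mol reverse barrier above the products' complex.

That leaves the verdicts, item by item. On the height of the climb: the blind forecast of 85.0 kcal/mol for the barrier was 5.1 kcal/mol too low. On the look of the saddle point: the blind forecast that the transition state would be late holds: this is a late transition state. On the ring-closing bond: the blind forecast of 1.95 Å for C5-N1 at the transition state was 0.19 Å too short. On the ether bond: the forecast of 2.10 Å for O6-C5 was 0.25 Å too long.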